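`C=[CH:8]C.O=[CH:1][NH:6]O`

Four bonds have to be made or broken, C8-C1, H8-N6, C8-H8 and N6-C1, and you read them off this reaction: `C=[CH:8]C.O=[CH:1][NH:6]O>>C=[C:8](C)[CH:1]=O.O[NH2:6]`. A carbon-carbon bond forms, a hydrogen-nitrogen bond forms, a carbon-hydrogen bond breaks and a carbon-nitrogen bond breaks: this pattern the step shares with the other members of its class, steps that start from two molecules, all from a public data set, all recomputed alike. In the steps of one class the same bonds change and the same ones share an atom; the members have at most 10 non-hydrogen atoms. Which molecules meet here? The first, `C=[CH:8]C`, is propene. Its middle carbon is C8, which bears the methylene end through a double bond, a methyl group and H8. The second, `O=[CH:1][NH:6]O`, is a formamide with a hydroxy group on its nitrogen. C1 is the carbonyl carbon: it bears the oxygen through a double bond, one hydrogen and N6. N6 in turn bears C1, one hydrogen and the hydroxy group. What happens at C8? C8-H8 breaks and C8-C1 forms. And at N6? N6-C1 breaks and H8-N6 forms. Which atoms take part at the saddle point? C8, H8, N6 and C1 form a ring of four atoms there. What is new in the products? C8 in `C=[C:8](C)[CH:1]=O`, which is methacrolein, now bears C1, and N6 in `NO`, which is hydroxylamine, now bears H8 where it bore C1. The geometries come from B3LYP-D3(BJ)/def2-SVP; the barriers, electronic energies in the gas phase, count from the separated molecules. This step's barrier reads 67.8 kcal/mol at B3LYP/def2-SVP and 62.5 kcal/mol at B3LYP-D3(BJ)/def2-SVP, a move by -5.3 kcal/mol. Eight of ten of the 130 steps of its class computed alike show a move between -7.7 kcal/mol and -4.8 kcal/mol, with a median of -6.1 kcal/mol: this step lies inside that span. For a next step computed alike expect the barrier at B3LYP-D3(BJ)/def2-SVP within 1.6 kcal/mol of its barrier at B3LYP/def2-SVP plus the class's median: of the steps counted, eight of ten or more bear that out. Two distances for this step: 5.3 kcal/mol between its barriers at B3LYP/def2-SVP and at B3LYP-D3(BJ)/def2-SVP as they stand, 0.8 kcal/mol once the median is added (61.7 kcal/mol): the latter is within the allowance. The 130 steps counted include this step.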